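Looking at `C[C:2](C)=[CH:6][C:5](=[O:9])[O:1]N>>C[C:2](C)([O:1]N)[CH:6]=[C:5]=[O:9]`, the forecaster thought at once of an oxygen shifting across a three-carbon unit. We can read the same thing off the drawing. O1, which carries the amino group, sits on the carbonyl carbon C5 in `C[C:2](C)=[CH:6][C:5](=[O:9])[O:1]N`. In `C[C:2](C)([CH:6]=[C:5]=[O:9])[O:1]N` it sits on C2, the carbon with the two methyl groups. So C2-O1 forms and C5-O1 breaks. C2-C6 drops to a single bond, and C5-C6 rises to a double bond. The reacting atoms C2, C6, C5 and O1 close a ring of four atoms at the saddle point.

Now the reasoning toward the barrier. The forecaster reasoned that a shift through a four-membered ring should be costly, since orbital overlap around such a ring would be poor and the conjugation of the unsaturated ester would be lost. It thought that the amino group on O1 would make the oxygen a better leaving group from C5. It reasoned that the two methyl groups would stabilise positive character building on C2. The forecaster judged these aids to be small, so the barrier was expected to stay high.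

Then the look of the transition state. The forecaster argued that the product would give up the stabilisation of the ester and of the conjugated system, so the step should run uphill. From an uphill step through a four-centre arrangement the forecaster inferred that the saddle point should come late. It pictured the oxygen partly bound to both carbons at once. Both partial bonds were expected to have almost the same length.

Let us put the calculation next to this, geometry before energy. At the saddle point we find C2-O1 at 1.90 Å and C5-O1 at 1.64 Å at the transition state. For reference, the ester starts with C5-O1 measuring 1.36 Å at the reactant end of the path, and the ether ends with C2-O1 measuring 1.44 Å at the product end of the path. Placing the two contacts side by side, C5-O1 at the transition state, 1.64 Å, is shorter than C2-O1, 1.90 Å.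

How far along are the two bonds? A word on definitions: charges are IAO charges and bond orders are Wiberg bond orders in the IAO basis, at B3LYP-D3(BJ)/def2-SVP. The calculation gives a bond order of 0.45 for C2-O1 at the transition state and a bond order of 0.61 for C5-O1. On that scale, C2-O1 stands at 47% of its change in bond order, and C5-O1 stands at 43% of its change in bond order. As for the sequence, along the path C2-O1 and C5-O1 change together, and along the path the bonds change in one stage.

What about the positive character on C2? The calculation gives C2 with a charge of 0.09 e at the reactant end of the path and then C2 with a charge of 0.27 e at the transition state. The migrating oxygen goes from O1 with a charge of -0.26 e at the reactant end of the path to O1 with a charge of -0.28 e at the transition state.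

Now we need energies, and the convention comes with them: barriers are counted from the minimum at the reactant end of the path; unless something else is named they are given in electronic energy, in the gas phase, at ωB97M-V/def2-TZVP//B3LYP-D3(BJ)/def2-SVP. For the whole step the calculation gives a reaction energy of 20.9 kcal/mol in electronic energy between the minima at the two ends of the path at ωB97M-V/def2-TZVP//B3LYP-D3(BJ)/def2-SVP in the gas phase. For the climb, on this one geometry the barrier in electronic energy above the minimum at the reactant end of the path in the gas phase comes to 53.7 kcal/mol at B3LYP-D3(BJ)/def2-SVP, 57.6 kcal/mol at M06-2X/def2-TZVP and 54.8 kcal/mol at ωB97M-V/def2-TZVP.

That leaves the verdicts, item by item. On the forming bond: the blind forecast of 1.95 Å for C2-O1 at the transition state came out 0.05 Å too long, which counts as a hit. On the breaking bond: the forecast of 1.92 Å for C5-O1 came out 0.28 Å too long. On the position of the saddle point: the blind forecast that the transition state would be late does not hold: this is a central transition state. On the barrier: the blind forecast of 46.0 kcal/mol for the barrier in electronic energy above the minimum at the reactant end of the path at ωB97M-V/def2-TZVP//B3LYP-D3(BJ)/def2-SVP in the gas phase came out 8.8 kcal/mol too low.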